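Take nothing on trust, the drawing included. Begin at the reactant end of the path, with the reaction as drawn: `C[C:2]#[N+:1][N-:5][C:3](C1CCC1)=[CH2:8]>>C[C:2]1=[N:1][N:5]=[C:3](C2CCC2)[CH2:8]1`. Read the left side atom by atom. A methyl group stands on C2, and C2 is triple-bonded to N1, which carries the formal positive charge. N1 is singly bonded to N5, which carries the formal negative charge. N5 is bonded to C3, and C3 bears the cyclobutyl ring and a double bond to the methylene end, C8. So the left side is an open chain: C2, N1, N5, C3 and C8 in a row. The right side holds a five-membered ring with two nitrogens in it. The methyl group and the cyclobutyl ring stay on C2 and C3.

As drawn, from left to right, this step is a 1,5-electrocyclisation of an N-vinyl nitrile imine.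

One bond is drawn as new: C2-C8 forms, and it closes the ring. C3-C8 drops to a single bond. N5-C3 rises to a double bond. C2-N1 goes from triple to double as drawn. A drawing carries no energy and no distance. For those the calculation must speak.

What follows is electronic energy at B3LYP-D3(BJ)/def2-SVP in the gas phase wherever nothing else is named, with each barrier counted from the minimum at the reactant end of the path. Bond orders are Wiberg bond orders in the IAO basis.

Look at C2 and C8, the two atoms of the new bond. Where do they stand, and at what energy? At 2% of the stretch of the path in which the bonds change the electronic energy at B3LYP-D3(BJ)/def2-SVP in the gas phase is 13.1 kcal/mol above the minimum at the reactant end of the path, with C2-C8 at 2.70 Å (bond order 0.13).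

Now the saddle point. Where does the transition state lie? The transition state lies at 29% of the stretch of the path in which the bonds change. And how far has the bond change come there? Judged by how far the bond change has come at the transition state, 26% (under 40% early, over 60% late), the transition state is early; the per cent of the stretch says where it lies on the way, which is another measure. The path has a single stage.

How high is the barrier? In the calculation the climb comes out as a barrier in electronic energy above the minimum at the reactant end of the path at B3LYP-D3(BJ)/def2-SVP in the gas phase that comes to 17.6 kcal/mol. Beside it the calculation places a barrier in electronic energy above the minimum at the reactant end of the path at ωB97M-V/def2-TZVP//B3LYP-D3(BJ)/def2-SVP in the gas phase that comes to 14.7 kcal/mol.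

Back to the new bond, and to a pointed test of it. At what point of the stretch is C2-C8 half changed? C2-C8 is half changed at 48% of the stretch of the path in which the bonds change.

And at the far side of the stretch, where does C2-C8 stand? At 97% of the stretch of the path in which the bonds change the electronic energy at B3LYP-D3(BJ)/def2-SVP in the gas phase is 24.4 kcal/mol below the minimum at the reactant end of the path, with C2-C8 at 1.67 Å (bond order 0.95).

At 97% of that stretch the path is not yet at its end: the energy there lies 16.2 kcal/mol above the minimum at the product end of the path. The step as a whole has a -40.6 kcal/mol reaction energy in electronic energy between the minima at the two ends of the path at B3LYP-D3(BJ)/def2-SVP in the gas phase. This step's reaction energy is better taken from ωB97M-V/def2-TZVP, which on the same geometries gives -51.0 kcal/mol.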